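Let me read the drawing. The step is `COC/[CH:1]=[CH:6]/[CH2:7][N:9]=[N+:4]=[N-:5]>>COC[C@H:1]([CH:6]=[CH2:7])[N:5]=[N+:4]=[N-:9]`. On the left, C1 carries the methoxymethyl group and one hydrogen, and a double bond joins it to C6. C6 carries one hydrogen. C7 is a methylene end, and it carries the azide through N9. N5 is the other end of that azide, and N4 is its middle atom. On the right, N5 is bonded to C1, C1 still carries the methoxymethyl group, and C6 and C7 make up a vinyl group. I read the changes off these two drawings. N5-C1 forms. N9-C7 breaks. C7-C6 rises to a double bond. C6-C1 drops to a single bond. The azide now stands on the carbon with the ether chain, bound through its other end.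

As drawn, from left to right, this step is a [3,3]-sigmatropic shift of an allylic azide (Winstein rearrangement).

Three things are open for me. How high is the pass? From where do I count it? How much does the number move when the level or the medium changes?

I need an energy now. What follows is electronic energy at ωB97M-V/def2-TZVP on geometries from B3LYP-D3(BJ)/def2-SVP in the gas phase wherever nothing else is named, with each barrier counted from the reactant at its lowest located minimum. The calculation gives a 26.1 kcal/mol barrier in electronic energy above the reactant at its lowest located minimum at ωB97M-V/def2-TZVP//B3LYP-D3(BJ)/def2-SVP in the gas phase.

Next, the starting point. One molecule goes in, so the count starts from that one molecule. The path has a minimum of its own at its reactant end, and that makes a second starting point. From that point I get a 25.8 kcal/mol barrier in electronic energy above the minimum at the reactant end of the path at ωB97M-V/def2-TZVP//B3LYP-D3(BJ)/def2-SVP in the gas phase.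

Now I change the level. The barrier in electronic energy above the reactant at its lowest located minimum in the gas phase, always with the saddle point and the minima on both sides as optimised at B3LYP-D3(BJ)/def2-SVP, comes to 23.0 kcal/mol at B3LYP-D3(BJ)/def2-SVP, 23.4 kcal/mol at B3LYP/6-31G(d), 20.8 kcal/mol at B3LYP-D3(BJ)/6-31G(d), 28.1 kcal/mol at ωB97X-D/def2-TZVP and 26.1 kcal/mol at ωB97M-V/def2-TZVP.

I take the shifts one at a time, each against the level of the geometry. The plain functional in the other basis comes first. Going from B3LYP-D3(BJ)/def2-SVP to B3LYP/6-31G(d)//B3LYP-D3(BJ)/def2-SVP, in electronic energy in the gas phase, moves the barrier, counted from the reactant at its lowest located minimum, by 0.4 kcal/mol, which counts as about the same. I move on to its partner in that basis. Going from B3LYP-D3(BJ)/def2-SVP to B3LYP-D3(BJ)/6-31G(d)//B3LYP-D3(BJ)/def2-SVP, in electronic energy in the gas phase, lowers the barrier, counted from the reactant at its lowest located minimum, by 2.2 kcal/mol. One functional remains for this comparison. Going from B3LYP-D3(BJ)/def2-SVP to ωB97X-D/def2-TZVP//B3LYP-D3(BJ)/def2-SVP, in electronic energy in the gas phase, raises the barrier, counted from the reactant at its lowest located minimum, by 5.1 kcal/mol.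

Last question: what does a continuum around the molecule do to the barrier? I start with one solvent and its two models. Going from the gas phase to a conductor-like polarizable continuum model of toluene at B3LYP-D3(BJ)/def2-SVP, in electronic energy, moves the barrier, counted from the reactant at its lowest located minimum, by 0.6 kcal/mol, which counts as about the same. The second model comes next. Going from the gas phase to the SMD (solvation model based on density) continuum model of toluene at B3LYP-D3(BJ)/def2-SVP, in electronic energy, moves the barrier, counted from the reactant at its lowest located minimum, by 0.6 kcal/mol, which counts as about the same. I turn to the other solvent and again take its two models in turn. Going from the gas phase to a conductor-like polarizable continuum model of acetonitrile at B3LYP-D3(BJ)/def2-SVP, in electronic energy, lowers the barrier, counted from the reactant at its lowest located minimum, by 1.1 kcal/mol. Then its second model. Going from the gas phase to the SMD (solvation model based on density) continuum model of acetonitrile at B3LYP-D3(BJ)/def2-SVP, in electronic energy, lowers the barrier, counted from the reactant at its lowest located minimum, by 1.4 kcal/mol.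

Where does the step lead? The path ends with a 0.9 kcal/mol reaction energy in electronic energy between the minima at the two ends of the path at B3LYP-D3(BJ)/def2-SVP in the gas phase. The calculation also has a 0.6 kcal/mol reaction energy in electronic energy between the minima at the two ends of the path at ωB97M-V/def2-TZVP//B3LYP-D3(BJ)/def2-SVP in the gas phase.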